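Notes to self on the step `C[NH:2][C:3](=[O:5])/[CH:9]=[CH:4]/O>>C[NH:2][CH:4](O)[CH:9]=[C:3]=[O:5]`. Start with what the drawing shows. N2 carries a methyl group and one hydrogen and is bonded to the carbonyl carbon C3, which also holds O5. C3 is joined to C9, and C9 is doubly bonded to C4, the carbon that bears the hydroxyl group. In the product `C[NH:2][CH:4](O)[CH:9]=[C:3]=[O:5]` the nitrogen sits on C4 next to that hydroxyl group, and the atoms C9, C3 and O5 make up a ketene. So C4-N2 forms and N2-C3 breaks. C4-C9 drops to a single bond, and C9-C3 rises to a double bond. At the transition state N2, C3, C9 and C4 form a ring of four atoms, with O5 outside it.

Now the view from the structures alone. The forecaster reasoned that a migration through this four-atom ring would cost much in bending the conjugated amide. It thought that the reactant is well stabilised by delocalisation of the nitrogen lone pair and by the conjugated enol, and that the product would give all of this up. The step was therefore expected to cost energy overall, and the transition state should then lie late. On the sequence, the forecaster pictured nitrogen reaching toward C4 first, and it expected the cleavage from C3 to come afterwards as the cumulene develops. The forecaster argued that no intermediate could exist in such a four-centre shift, so the path should run through one transition state in one continuous stage. From the ring, the lost delocalisation and the energy cost of the product it expected a high barrier.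

Conventions, needed from here on: barriers are counted from the minimum at the reactant end of the path; unless something else is named they are given in electronic energy, in the gas phase, at B3LYP-D3(BJ)/def2-SVP. Also, the bond orders are of Wiberg's kind, in the IAO basis.

Walk the path from the reactant end, keeping an eye on the two bonds to nitrogen. Where do N2 and C4 stand at the outset? In the calculation, at 1% of the stretch of the path in which the bonds change the electronic energy at B3LYP-D3(BJ)/def2-SVP in the gas phase is 7.6 kcal/mol above the minimum at the reactant end of the path, with C4-N2 at 2.67 Å (bond order 0.03), N2-C3 at 1.42 Å (1.07).

Next, the top of the profile. The climb comes out as a barrier of 43.2 kcal/mol in electronic energy above the minimum at the reactant end of the path at B3LYP-D3(BJ)/def2-SVP in the gas phase. A single point on the same geometry gives a barrier of 43.6 kcal/mol in electronic energy above the minimum at the reactant end of the path at ωB97M-V/def2-TZVP//B3LYP-D3(BJ)/def2-SVP in the gas phase. Set against that height, the blind forecast of 50.0 kcal/mol for the barrier in electronic energy above the minimum at the reactant end of the path at B3LYP-D3(BJ)/def2-SVP in the gas phase lies 6.8 kcal/mol over the calculated value. Where the top lies on the path is its own question, and the computed bond orders speak to it: the blind forecast that the transition state would be late does not hold: judged by how far the bond changes have come, the transition state is early.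

Beyond the top, look at the same two nitrogen bonds again on the product side: at 75% of the stretch of the path in which the bonds change the electronic energy at B3LYP-D3(BJ)/def2-SVP in the gas phase is 31.8 kcal/mol above the minimum at the reactant end of the path, with C4-N2 at 1.54 Å (bond order 0.87), N2-C3 at 1.80 Å (0.49).

What about stages along the way? The blind forecast that the path would run in one stage holds: the path runs in one stage. As for which nitrogen bond goes ahead of the other, the forecast that C4-N2 would change before N2-C3 along the path has the numbers leaning in its favour: they put C4-N2 ahead, though not by enough on every measure for a firm call.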